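Two bonds have to break in `COc1cccc([C@@:3]2(C)[CH:8]=[CH:9][CH2:5][S:2]2(=O)=O)c1>>COc1cccc(/[C:3](C)=[CH:8]\[CH:9]=[CH2:5])c1.O=[S:2]=O`: C3-S2 and C5-S2. Three other bonds change in the same step: C3-C8 rises to a double bond, C9-C5 rises to a double bond, and C8-C9 drops to a single bond. C3, C8, C9, C5 and S2 make up the five-membered ring as drawn, and S2 leaves with its two oxygen atoms. As drawn, from left to right, this step is a cheletropic loss of sulfur dioxide from a 3-sulfolene to a diene. The saddle point and the minima on both sides were optimised at B3LYP-D3(BJ)/def2-SVP, and every other level here is a single point on those geometries.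

What has to be known? How high is the barrier of this step, what is its reaction energy, and how far does each number depend on the level chosen? Barriers are counted from the reactant at its lowest located minimum; unless something else is named they are given in electronic energy, in the gas phase, at B3LYP-D3(BJ)/def2-SVP. For the saddle point, the calculation finds a barrier in electronic energy above the reactant at its lowest located minimum at B3LYP-D3(BJ)/def2-SVP in the gas phase that comes to 18.5 kcal/mol. The overall step carries a 7.3 kcal/mol reaction energy in electronic energy between the separate, relaxed molecules of the two sides at B3LYP-D3(BJ)/def2-SVP in the gas phase.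

A sceptic asks next what those structures give at another level. What does PBE0-D3(BJ)/def2-SVP return? This single point yields a barrier in electronic energy above the reactant at its lowest located minimum at PBE0-D3(BJ)/def2-SVP//B3LYP-D3(BJ)/def2-SVP in the gas phase that comes to 25.7 kcal/mol. In electronic energy in the gas phase, the change from B3LYP-D3(BJ)/def2-SVP to PBE0-D3(BJ)/def2-SVP//B3LYP-D3(BJ)/def2-SVP raises the barrier, counted from the reactant at its lowest located minimum, by 7.2 kcal/mol. For the overall step it delivers a 17.8 kcal/mol reaction energy in electronic energy between the separate, relaxed molecules of the two sides at PBE0-D3(BJ)/def2-SVP//B3LYP-D3(BJ)/def2-SVP in the gas phase.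

And with the basis set changed, at PBE0-D3(BJ)/def2-TZVP? The saddle point now presents a barrier in electronic energy above the reactant at its lowest located minimum at PBE0-D3(BJ)/def2-TZVP//B3LYP-D3(BJ)/def2-SVP in the gas phase that comes to 29.5 kcal/mol. In electronic energy in the gas phase, the change from B3LYP-D3(BJ)/def2-SVP to PBE0-D3(BJ)/def2-TZVP//B3LYP-D3(BJ)/def2-SVP raises the barrier, counted from the reactant at its lowest located minimum, by 11.0 kcal/mol. The two sides of the step stand apart by a 19.9 kcal/mol reaction energy in electronic energy between the separate, relaxed molecules of the two sides at PBE0-D3(BJ)/def2-TZVP//B3LYP-D3(BJ)/def2-SVP in the gas phase.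

What of M06-2X/def2-TZVP, on the same structures? Its single point returns a barrier in electronic energy above the reactant at its lowest located minimum at M06-2X/def2-TZVP//B3LYP-D3(BJ)/def2-SVP in the gas phase that comes to 29.8 kcal/mol. In electronic energy in the gas phase, the change from B3LYP-D3(BJ)/def2-SVP to M06-2X/def2-TZVP//B3LYP-D3(BJ)/def2-SVP raises the barrier, counted from the reactant at its lowest located minimum, by 11.3 kcal/mol. The overall step comes with a 13.4 kcal/mol reaction energy in electronic energy between the separate, relaxed molecules of the two sides at M06-2X/def2-TZVP//B3LYP-D3(BJ)/def2-SVP in the gas phase.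

Two levels remain to be asked. What does ωB97X-D/def2-TZVP say? The step faces a barrier in electronic energy above the reactant at its lowest located minimum at ωB97X-D/def2-TZVP//B3LYP-D3(BJ)/def2-SVP in the gas phase that comes to 31.0 kcal/mol. In electronic energy in the gas phase, the change from B3LYP-D3(BJ)/def2-SVP to ωB97X-D/def2-TZVP//B3LYP-D3(BJ)/def2-SVP raises the barrier, counted from the reactant at its lowest located minimum, by 12.5 kcal/mol. Its answer for the overall step is a 12.1 kcal/mol reaction energy in electronic energy between the separate, relaxed molecules of the two sides at ωB97X-D/def2-TZVP//B3LYP-D3(BJ)/def2-SVP in the gas phase.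

And ωB97M-V/def2-TZVP? This single point yields a barrier in electronic energy above the reactant at its lowest located minimum at ωB97M-V/def2-TZVP//B3LYP-D3(BJ)/def2-SVP in the gas phase that comes to 32.1 kcal/mol. In electronic energy in the gas phase, the change from B3LYP-D3(BJ)/def2-SVP to ωB97M-V/def2-TZVP//B3LYP-D3(BJ)/def2-SVP raises the barrier, counted from the reactant at its lowest located minimum, by 13.6 kcal/mol. For the overall step, the calculation reports a 14.3 kcal/mol reaction energy in electronic energy between the separate, relaxed molecules of the two sides at ωB97M-V/def2-TZVP//B3LYP-D3(BJ)/def2-SVP in the gas phase.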